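`C=[C:5]=[C:1](C)[C:4](N)(O)[NH2:2]`

Notes to self, amino shift on the allene. The ring in which the bonds change is made of four atoms at the saddle point: C5, C1, C4 and N2. Full reaction with labels: `C=[C:5]=[C:1](C)[C:4](N)(O)[NH2:2]>>C=[C:5](/[C:1](C)=[C:4](/N)O)[NH2:2]`.

Reading the reactant `C=[C:5]=[C:1](C)[C:4](N)(O)[NH2:2]`: C4 carries two amino groups and a hydroxyl group, and N2 is one of those amino nitrogens. C4 is bonded to C1, which bears the methyl group. C1 is double-bonded to C5, the central carbon of the allene, and C5 is double-bonded to a terminal methylene end. In the product `C=[C:5](/[C:1](C)=[C:4](/N)O)[NH2:2]` the N2 amino group stands on C5. So C5-N2 forms and C4-N2 breaks. C1-C5 drops to a single bond and C4-C1 rises to a double bond. The terminal methylene double bond is drawn the same on both sides.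

Questions to keep open. How high is the climb through this four-atom ring? How does the number move when the functional and the basis set change while the geometries stay put? Does the dispersion term do anything to the barrier?

Convention for the energies: what follows is electronic energy at B3LYP-D3(BJ)/def2-SVP in the gas phase wherever nothing else is named, with each barrier counted from the minimum at the reactant end of the path. For the climb the calculation gives a 40.3 kcal/mol barrier in electronic energy above the minimum at the reactant end of the path at B3LYP-D3(BJ)/def2-SVP in the gas phase. For the energy change across the step it gives a reaction energy of -29.4 kcal/mol in electronic energy between the minima at the two ends of the path at B3LYP-D3(BJ)/def2-SVP in the gas phase.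

Now the same functional with the dispersion correction taken off, same basis set. The calculation gives a 40.3 kcal/mol barrier in electronic energy above the minimum at the reactant end of the path at B3LYP/def2-SVP//B3LYP-D3(BJ)/def2-SVP in the gas phase. On the dispersion question, at B3LYP-D3(BJ)/def2-SVP, in electronic energy, the D3(BJ) dispersion term moves the barrier, counted from the minimum at the reactant end of the path, by 0.0 kcal/mol, which counts as about the same. The reaction energy comes out as a reaction energy of -28.8 kcal/mol in electronic energy between the minima at the two ends of the path at B3LYP/def2-SVP//B3LYP-D3(BJ)/def2-SVP in the gas phase.

Next functional, with the other basis set. The calculation gives a 44.8 kcal/mol barrier in electronic energy above the minimum at the reactant end of the path at M06-2X/def2-TZVP//B3LYP-D3(BJ)/def2-SVP in the gas phase. Against the geometry's own level, going from B3LYP-D3(BJ)/def2-SVP to M06-2X/def2-TZVP//B3LYP-D3(BJ)/def2-SVP, in electronic energy in the gas phase, raises the barrier, counted from the minimum at the reactant end of the path, by 4.5 kcal/mol. Here the calculation gives a reaction energy of -23.5 kcal/mol in electronic energy between the minima at the two ends of the path at M06-2X/def2-TZVP//B3LYP-D3(BJ)/def2-SVP in the gas phase.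

Third functional, same basis set as the one just used. The calculation gives a 43.2 kcal/mol barrier in electronic energy above the minimum at the reactant end of the path at ωB97M-V/def2-TZVP//B3LYP-D3(BJ)/def2-SVP in the gas phase. Against the geometry's own level, going from B3LYP-D3(BJ)/def2-SVP to ωB97M-V/def2-TZVP//B3LYP-D3(BJ)/def2-SVP, in electronic energy in the gas phase, raises the barrier, counted from the minimum at the reactant end of the path, by 2.9 kcal/mol. For the two ends of the path the calculation gives a reaction energy of -22.8 kcal/mol in electronic energy between the minima at the two ends of the path at ωB97M-V/def2-TZVP//B3LYP-D3(BJ)/def2-SVP in the gas phase.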